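Student: Can you walk me through what happens in this step, bond by bond?

Tutor: Gladly. We start with the drawing itself: `O=[N+]([O-])c1ccc(C[CH:5]=[O+:1][BH3-:4])cc1>>O=[N+]([O-])c1ccc(C[CH2:5][O:1][BH2:4])cc1`.

Take the left side and go atom by atom. B4 carries three hydrogens, and H4 is one of those three. B4 is also bonded to O1, and O1 is joined by a double bond to C5. C5 bears one hydrogen and a methylene group, and that methylene group links it to a benzene ring with a nitro group para to the chain. As drawn, O1 has a formal positive charge and B4 a formal negative charge.

Now the right side. The former H4 is bonded to C5, and C5 has two hydrogens in all besides its methylene group. B4 has two hydrogens left and is still bonded to O1. O1 is joined to C5 by a single bond, and neither O1 nor B4 has a formal charge. The ring and the nitro group are drawn alike on both sides.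

The step drawn here, read from left to right, is a hydride shift from boron to carbon in the Lewis adduct of a borane and a carbonyl compound.

One bond forms and one breaks: H4-C5 forms and B4-H4 breaks. C5-O1 drops to a single bond.

That much comes from the drawing alone. Two conventions, and then we can walk the path. For the numbers, barriers are counted from the minimum at the reactant end of the path; unless something else is named they are given in electronic energy, in the gas phase, at B3LYP-D3(BJ)/def2-SVP. For the bonds, bond orders are Wiberg bond orders in the IAO basis. The path has a single stage.

Where on the path does the transition state lie? The transition state lies at 0% of the stretch of the path in which the bonds change.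

How far have the bond changes come there? Judged by how far the bond changes have come at the transition state, 5% on average (under 40% early, over 60% late), the transition state is early; the per cent of the stretch says where it lies on the way, which is another measure.

How high is the barrier? The calculation arrives at a barrier in electronic energy above the minimum at the reactant end of the path at B3LYP-D3(BJ)/def2-SVP in the gas phase that comes to 14.9 kcal/mol. Right beside it stands a barrier in electronic energy above the minimum at the reactant end of the path at ωB97M-V/def2-TZVP//B3LYP-D3(BJ)/def2-SVP in the gas phase that comes to 13.1 kcal/mol.

Now keep your eye on H4 and its two partners, B4 and C5: 1% into the stretch of the path in which the bonds change, the electronic energy at B3LYP-D3(BJ)/def2-SVP in the gas phase stands at 14.9 kcal/mol above the minimum at the reactant end of the path; H4-C5 is 2.11 Å long (bond order 0.06), B4-H4 is 1.24 Å long (0.88).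

Which lengths and bond orders do H4-C5 and B4-H4 have at the next point we visit? 48% into that stretch the energy stands at -1.9 kcal/mol; H4-C5 is 1.29 Å long (bond order 0.56), B4-H4 is 1.44 Å long (0.33).

At 48% of that stretch the path is not yet at its end: the energy there lies 38.0 kcal/mol above the minimum at the product end of the path. The calculation gives a reaction energy in electronic energy between the minima at the two ends of the path at B3LYP-D3(BJ)/def2-SVP in the gas phase that comes to -39.9 kcal/mol.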